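The groups at the reacting atoms can be read off the drawing of the step, `C/[N:8]=[C:2](C)/[CH:7]=[C:9](/C)[O:1][C:6](=O)c1ccoc1>>C[N:8](/[C:2](C)=[CH:7]\[C:9](C)=[O:1])[C:6](=O)c1ccoc1`. As drawn, from left to right, this step is a 1,5-shift of an acyl group from oxygen to nitrogen. On the left, O1 carries the acyl group: its carbonyl carbon, C6, bears a doubly bonded oxygen and a furan ring, attached through a ring carbon that has no bond to the ring oxygen. O1 is also bonded to C9, which bears a methyl group and is double-bonded to C7. C7 has one hydrogen and a single bond to C2. C2 bears a methyl group of its own and is double-bonded to N8, and N8 carries a methyl group as its other substituent. N8 is the nitrogen of an imine, and O1 is the oxygen of an enol ester; the chain N8, C2, C7, C9, O1 links the two heteroatoms. Between the two sides of the drawing, N8-C6 forms and O1-C6 breaks. Along the chain, N8-C2 drops to a single bond, C2-C7 rises to a double bond, C7-C9 drops to a single bond and C9-O1 rises to a double bond. In the product, `C[C:9](=[O:1])/[CH:7]=[C:2](/C)[N:8](C)[C:6](=O)c1ccoc1`, N8 bears C6, C2 and its methyl group as the nitrogen of a tertiary amide, and O1 is the ketone oxygen on C9. Barriers from the reactant at its lowest located minimum, in electronic energy, in the gas phase, on geometries optimised at B3LYP-D3(BJ)/def2-SVP. This step's barrier is 7.6 kcal/mol at B3LYP/def2-SVP and 6.8 kcal/mol at B3LYP-D3(BJ)/def2-SVP: it moves by -0.8 kcal/mol. The 146 steps of its class computed alike show -3.3 kcal/mol in the median for that change, eight of ten between -4.8 kcal/mol and -0.8 kcal/mol: this step lies at the upper edge of that span. Add the class's median to a barrier at B3LYP/def2-SVP: in eight of ten or more of these steps the sum lay within 2.5 kcal/mol of the barrier at B3LYP-D3(BJ)/def2-SVP; on a next step of the class allow for as much. Taken as it is, this step's barrier at B3LYP/def2-SVP misses the one at B3LYP-D3(BJ)/def2-SVP by 0.8 kcal/mol; with the median added the sum reads 4.3 kcal/mol and misses by 2.5 kcal/mol: within the allowance; here the barrier at B3LYP/def2-SVP taken as it is lies nearer than the sum. This step is itself among the 146 steps counted.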